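Question: starting from the drawn structures of `CNN(C)C(C)=O`, how does the fragmentation to `C/N=N/C` and `CC=O` run along its path, and how high is its barrier?

The labelled reaction is `C[C:2](=O)[N:7](C)[NH:5]C>>C/[N:5]=[N:7]/C.C[CH:2]=O`. C2 is a carbonyl carbon that carries a methyl group and a doubly bonded oxygen, and it is attached to N7. N7 bears a methyl group of its own and is joined to N5. N5 bears a further methyl group and the hydrogen H5. To reach the products, N5-H5 breaks, C2-H5 forms and N7-C2 breaks. In the drawn product the two nitrogens are joined by a double bond, and C2 leaves as the carbonyl carbon of the aldehyde with H5 on it. The reacting atoms H5, N5, N7 and C2 form a ring of four atoms at the transition state.

What would one expect from the structures alone? The forecaster reasoned that the lone pair on N7 is shared with the carbonyl group, so that the bond to be cut should be stronger than a plain bond between an amine nitrogen and carbon. It thought the carbonyl carbon a poor acceptor for a hydrogen in a neutral four-centre arrangement, and it expected such a geometry to be costly. The forecaster judged that the new double bond between the nitrogens and the relief of repulsion between their lone pairs would not make up for this, and from there it guessed its value for the barrier. The forecaster argued that the same balance should put the transition state late. It expected N5-H5 to loosen before C2-H5 forms, since the hydrogen would leave nitrogen before it is bound to carbon. The cut of the amide bond was thought to belong to the same motion, so the path should run in one stage.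

Now the path itself, from the reactant end. Two conventions apply throughout: what follows is electronic energy at B3LYP-D3(BJ)/def2-SVP in the gas phase wherever nothing else is named, with each barrier counted from the minimum at the reactant end of the path, and charges are IAO charges and bond orders are Wiberg bond orders in the IAO basis. The thing to look at near the start of the stretch is where H5 stands between its nitrogen and the carbonyl carbon: at 4% of the stretch of the path in which the bonds change the electronic energy at B3LYP-D3(BJ)/def2-SVP in the gas phase is 24.1 kcal/mol above the minimum at the reactant end of the path, with C2-H5 at 2.18 Å (bond order 0.00), N5-H5 at 1.03 Å (0.90), N7-C2 at 1.45 Å (0.98).

Where does the top of the path lie? In the calculation the transition state comes at 51% of the stretch of the path in which the bonds change. The climb to it comes out as a barrier of 94.9 kcal/mol in electronic energy above the minimum at the reactant end of the path at B3LYP-D3(BJ)/def2-SVP in the gas phase. A single-point energy on the same geometry gives a barrier of 98.2 kcal/mol in electronic energy above the minimum at the reactant end of the path at ωB97M-V/def2-TZVP//B3LYP-D3(BJ)/def2-SVP in the gas phase. As for the height, the blind forecast of 52.0 kcal/mol for the barrier in electronic energy above the minimum at the reactant end of the path at B3LYP-D3(BJ)/def2-SVP in the gas phase lies 42.9 kcal/mol under the calculated value.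

Beyond the top, the bond to watch is the one between N7 and the carbonyl carbon, alongside the two bonds of H5: at 75% of the stretch of the path in which the bonds change the electronic energy at B3LYP-D3(BJ)/def2-SVP in the gas phase is 80.3 kcal/mol above the minimum at the reactant end of the path, with C2-H5 at 1.13 Å (bond order 0.84), N5-H5 at 1.94 Å (0.03), N7-C2 at 1.84 Å (0.36).

Do the two bonds to H5 change one after the other? The midpoints are computed as follows: N5-H5 is half changed at 44% of the stretch of the path in which the bonds change, and C2-H5 is half changed at 46% of that stretch. Concerning the sequence, the blind forecast that N5-H5 would change before C2-H5 along the path does not hold: along the path N5-H5 and C2-H5 change together. On the position of the saddle point, the forecast that the transition state would be late holds: judged by how far the bond changes have come, the transition state is late. The forecast that the path would run in one stage holds: along the path the bonds change in one stage.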